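Student: What happens when these two molecules meet, how high is the barrier, and what does the transition state look like?

Tutor: Let me begin with a forecaster who saw only the drawn structures, and with its first thought. The forecaster pictured a cycloaddition in which the three-atom unit of one molecule would add across the fluorinated double bond of the other. The forecaster reasoned that this double bond, flanked by two carbonyl groups and carrying fluorine, should be poor in electrons. It mistook the carbon end of the three-atom unit for the more nucleophilic end, which in a nitrile oxide like this one is the oxygen, and thought that bromine would help the carbon a little by lending a lone pair. From that premise the forecaster argued that this carbon should attack the ring carbon that bears hydrogen, and added that the fluorine-bearing neighbour could steady any positive character. The oxygen end was expected to close afterwards. At the saddle point the forecaster expected a shorter carbon-carbon contact and a longer carbon-oxygen contact.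

On the energy, the forecaster reasoned that a reactive pair of this sort should meet a low barrier. It thought that the reaction would release much energy, since two new sigma bonds would replace pi bonds, and that the transition state should therefore come early. The forecaster assumed that bending the linear unit would cost something, and that the groups around the double bond would add to the cost.

Now let us read the structures ourselves before any number. To fix the names, partner A is `[O-:9][N+:5]#[C:8]Br`, which bears N5, C8 and O9, and partner B is `O=C1C=CC(=O)[C:6](F)=[CH:3]1`, which bears C3 and C6. The whole change is `Br[C:8]#[N+:5][O-:9].O=C1C=CC(=O)[CH:3]=[C:6]1F>>O=C1C=CC(=O)[C@@H:3]2[C:8](Br)=[N:5][O:9][C@:6]12F`. Two bonds form, C8-C3 and O9-C6. No bond breaks. The product `O=C1C=CC(=O)[C@@]2(F)ON=C(Br)[C@@H]12` carries a new five-membered ring fused to the six-membered ring of the starting material. The reacting atoms at the transition state also make a ring of five.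

The geometry comes next, and I take the carbon-carbon contact to begin with. The optimised saddle point has C8-C3 measuring 2.20 Å at the transition state, against C8-C3 measuring 1.51 Å at the product end of the path. The blind forecast of 2.15 Å for C8-C3 at the transition state is 0.05 Å shorter than the calculated value and counts as a hit. The same question goes to the oxygen end. There the calculation finds O9-C6 measuring 2.34 Å, and the ring is closed with O9-C6 measuring 1.42 Å at the product end of the path. About this second distance, the blind forecast of 2.45 Å for O9-C6 at the transition state is 0.11 Å longer than the calculated value and counts as a hit.

Lengths are one gauge of a bond, bond orders another. A word on definitions: the charges are IAO charges and the bond orders are of Wiberg's kind, in the IAO basis, at B3LYP-D3(BJ)/def2-SVP. By that gauge, C8-C3 has covered 29% of the way to its product bond order at the transition state, and O9-C6 has covered 19% of the way to its product bond order. In the mean, the two forming bonds have made 24% of their change in bond order on average. As for where the saddle point lies, the blind forecast that the transition state would be early holds: the saddle point is early.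

What does it cost each molecule to reach this shape? Here an energy is needed, and the convention must be stated: the level is ωB97M-V/def2-TZVP//B3LYP-D3(BJ)/def2-SVP in the gas phase and the energies are given in electronic energy with zero-point energy, unless something else is named; a barrier is counted from the separated molecules. Splitting the saddle point into its two bent pieces, the electronic distortion energy of partner B at B3LYP-D3(BJ)/def2-SVP in the gas phase, 4.2 kcal/mol, is smaller than that of partner A, 15.9 kcal/mol. Set against these costs stands an electronic interaction energy of -16.9 kcal/mol between the two distorted partners at the transition state at B3LYP-D3(BJ)/def2-SVP in the gas phase. The outcome of that analysis is a 3.1 kcal/mol barrier in electronic energy above the separated molecules at B3LYP-D3(BJ)/def2-SVP in the gas phase.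

Beyond the saddle point lies the product, and the computed balance of the step is a -51.1 kcal/mol reaction energy in electronic energy with zero-point energy between the separate, relaxed molecules of the two sides at ωB97M-V/def2-TZVP//B3LYP-D3(BJ)/def2-SVP in the gas phase.

That leaves the height you asked about. With the zero-point energy included, the calculation gives an 8.4 kcal/mol barrier in electronic energy with zero-point energy above the separated molecules at ωB97M-V/def2-TZVP//B3LYP-D3(BJ)/def2-SVP in the gas phase. For this quantity, the blind forecast of 10.0 kcal/mol for the barrier in electronic energy with zero-point energy above the separated molecules at ωB97M-V/def2-TZVP//B3LYP-D3(BJ)/def2-SVP in the gas phase lies 1.6 kcal/mol over the calculated value and counts as a hit.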